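Two bonds have to be made in `C/[N:3]=[N+:2](\C)[N-:5]C(=O)C(F)(F)F.C/[CH:8]=[CH:1]/OC(F)(F)F>>C[N:3]1[N:2](C)[N:5](C(=O)C(F)(F)F)[C@H:1](OC(F)(F)F)[C@H:8]1C`: N3-C8 and N5-C1. As drawn, from left to right, this step is a 1,3-dipolar cycloaddition of an azimine to an alkene.

On the left stands the azimine, a chain of three nitrogens. N3 carries a methyl group and is drawn double-bonded to N2. N2 carries a second methyl group and a formal plus charge. N5 carries a formal minus charge and a trifluoroacetyl group, attached through its carbonyl carbon. The two methyl groups are drawn cis across N3-N2. The partner is a small alkene drawn trans: C8 carries a methyl group and one hydrogen, and C1 carries one hydrogen and the oxygen of a trifluoromethoxy group.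

On the right stands one neutral molecule, a saturated five-membered ring of three nitrogens and two carbons, running N3, N2, N5, C1, C8 and back to N3. The new bond N3-C8 joins the methyl-bearing end of the azimine to the methyl-bearing carbon of the alkene. The new bond N5-C1 joins the acylated nitrogen to the carbon that bears oxygen. Nothing is broken outright, and no atom leaves its partner. N3-N2 drops to a single bond, and C8-C1 drops to a single bond. The formal charges on N2 and N5 are gone on the product side. C1 and C8 are stereocentres in the product, each drawn with a defined configuration.

Each reaction energy is taken between the separate, relaxed molecules of the two sides; the comparison is of electronic energies in the gas phase; the geometries come from B3LYP-D3(BJ)/def2-SVP and stay the same at both levels. This step's reaction energy reads -35.1 kcal/mol at B3LYP/def2-SVP and -46.0 kcal/mol at B3LYP-D3(BJ)/def2-SVP; the shift is -10.9 kcal/mol. In this class, with 232 steps counted, the same change of level shifts the reaction energy by -9.4 kcal/mol in the median, by -10.9 kcal/mol to -7.8 kcal/mol in eight of ten; among those counted, this step lies at the lower end of that span. Given a further step of the class, the class's rule gives its reaction energy at B3LYP-D3(BJ)/def2-SVP as the one at B3LYP/def2-SVP less 9.4 kcal/mol; the margin is 1.6 kcal/mol, that span's farthest reach from its median; it is the shift's spread that the margin measures: how near either level comes to the true value is another matter. On this step: -35.1 kcal/mol less 9.4 kcal/mol gives -44.5 kcal/mol; the value computed at B3LYP-D3(BJ)/def2-SVP is -46.0 kcal/mol, 1.5 kcal/mol away, inside the margin.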